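Four bonds to hydrogen have to be made or broken in `[BH3-:6][NH3+:5].CC[N:7]=[C:1](C)C>>[BH2:6][NH2:5].CC[NH:7][CH:1](C)C`: H5-N7 and H6-C1 form, H5-N5 and B6-H6 break. As drawn, from left to right, this step is a transfer of two hydrogens from an amine borane to an imine.

The amine borane is `[BH3-:6][NH3+:5]`, ammonia borane itself: one boron atom, B6, and one nitrogen atom, N5, joined to each other, each carrying three hydrogens. It is drawn with a formal negative charge on B6 and a formal positive charge on N5, and the molecule as a whole is neutral. Of the three hydrogens on N5 one moves, here called H5; of the three on B6 one moves, here called H6. The other four hydrogens keep their places as drawn. The imine is `CC[N:7]=[C:1](C)C`, and its carbon-nitrogen double bond is C1-N7. C1 carries two methyl groups and N7 an ethyl group; neither atom carries a hydrogen in the imine. Neither reactant contains a ring.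

The two named hydrogens have different origins and different destinations: H5 is bonded to nitrogen on both sides of the equation, whereas H6 is bonded to boron on the left and to carbon on the right. The equation fixes the bonding at its two ends and leaves open the sequence of these changes.

In the amine `CC[NH:7][CH:1](C)C`, C1-N7 drops to a single bond, N7 bears the former H5 and C1 bears the former H6. In `[BH2:6][NH2:5]`, B6 and N5 each bear two hydrogens and are drawn uncharged, joined by a single line as in the reactant.

The geometries come from B3LYP-D3(BJ)/def2-SVP; the barriers, electronic energies in the gas phase, count from the separated molecules. 3.6 kcal/mol at B3LYP-D3(BJ)/def2-SVP, 8.1 kcal/mol at B3LYP-D3(BJ)/def2-TZVP: this step's barrier moves by +4.5 kcal/mol between the two. The 53 steps of its class computed alike show +4.4 kcal/mol in the median for that change, eight of ten between +4.1 kcal/mol and +5.6 kcal/mol: this step lies inside that span. The barrier at B3LYP-D3(BJ)/def2-SVP with the class's median added came within 1.2 kcal/mol of the barrier at B3LYP-D3(BJ)/def2-TZVP in eight of ten or more of these steps: allow for as much on a next step of the class. For this step the sum is 8.0 kcal/mol and the barrier at B3LYP-D3(BJ)/def2-TZVP 8.1 kcal/mol: 0.1 kcal/mol apart, within the allowance; taken as it is, the barrier at B3LYP-D3(BJ)/def2-SVP misses that at B3LYP-D3(BJ)/def2-TZVP by 4.5 kcal/mol; this step is itself among the 53 steps counted.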